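`C[CH2:8][OH:1].C1CC1[C:9](C1CC1)=[O:6]>>C[CH:8]=[O:1].C1CC1[CH:9](C1CC1)[OH:6]`

`C[CH2:8][OH:1].FC(F)[C:9](C1CC1)=[O:6]>>C[CH:8]=[O:1].FC(F)[C@H:9](C1CC1)[OH:6]`

The two reactions drawn here belong to one class: read from left to right, each is an uncatalysed transfer of two hydrogens from an alcohol to a carbonyl group.

Same in both: ethanol is the hydrogen source. Its C8 carries a methyl group, O1 and H8, and O1 carries H1. The partner is a ketone with its carbonyl at C9 and O6. Two bonds form, H8-C9 and H1-O6. Two break, H8-C8 and O1-H1. C8-O1 rises to a double bond and C9-O6 drops to a single bond, which turns ethanol into acetaldehyde and the ketone into a secondary alcohol. Note for later: H8 travels between the two carbons, H1 between the two oxygens.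

Now the one change. C9 has a cyclopropyl ring on it in both members, and its other substituent is the varied group. In the cyclopropyl member that group is a second cyclopropyl ring, making the ketone dicyclopropyl ketone and the product dicyclopropylmethanol. In the difluoromethyl member it is a difluoromethyl group, and the product alcohol has that group and the cyclopropyl ring on C9. Either way, the varied group is bonded directly to C9, a reacting atom that picks up H8. The two fluorines sit on the carbon attached to C9.

The numbers compared are barriers at B3LYP-D3(BJ)/def2-SVP in the gas phase; both kinds of energy rest on the geometries computed at B3LYP-D3(BJ)/def2-SVP, and the harmonic frequencies are computed there too; the zero of both barriers is the separated molecules; no lower barrier is named where the two lie within 1.0 kcal/mol; a free energy here means 298.15 K and an ideal gas at 1 atm for every molecule; at the saddle point the two molecules move as one: of two molecules' translation and rotation only one molecule's is left, and the free energy counts that loss where the electronic energy does not.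

In electronic energy the calculation gives 22.9 kcal/mol for the cyclopropyl member and 18.6 kcal/mol for the difluoromethyl member; the difluoromethyl member's is the lower by 4.3 kcal/mol.

For the cyclopropyl member the barrier in free energy is 32.0 kcal/mol, for the difluoromethyl member it is 28.2 kcal/mol: the two lie 3.8 kcal/mol apart, and the difluoromethyl member has the lower barrier.

The barriers move by +9.1 kcal/mol for the cyclopropyl member and by +9.6 kcal/mol for the difluoromethyl member between electronic energy and free energy; the difluoromethyl member's barrier less the cyclopropyl member's makes a gap of -4.3 kcal/mol before the change and of -3.8 kcal/mol after, a move of 0.5 kcal/mol.

For the 250 pairs counted in this class, which 226 reactions make up, by size, the median move is 9.8 kcal/mol for a barrier and 0.5 kcal/mol for a gap, and eight gaps of ten move by 0.9 kcal/mol or less; counted over the 136 pairs whose gap is called in electronic energy: the same order in free energy in 110, the other order in none, too close to call in 26; the count holds this pair too.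

Turning to a further pair of the class, the gap in free energy is estimated as the gap in electronic energy, plus or minus 0.9 kcal/mol in eight cases of ten; a barrier by itself moves by 9.8 kcal/mol in the median, at least twice as far as a gap (0.5 kcal/mol); none of these numbers says how accurate the harmonic treatment is.

The gap of this pair moves by 0.5 kcal/mol, which lies within the 0.9 kcal/mol of eight in ten; the difluoromethyl member has the lower barrier in electronic energy and in free energy alike: the order holds.

How often such an estimate holds was counted on some computed cases of the class; for further cases it may hold less often.

On the same geometries the more reliable ωB97M-V/def2-TZVP gives electronic barriers of 31.7 kcal/mol for the cyclopropyl member and 27.9 kcal/mol for the difluoromethyl member.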